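`C[c:6]1[c:9](N)[cH:3][nH][cH:8]1`

As drawn, both reactants are five-membered rings in which one nitrogen is flanked by two carbons, C3 and C8. The remaining ring carbons are C9, which bears an amino group and is joined to C3, and C6, which bears a methyl group and is joined to C8. In the hydrogen member, `C[c:6]1[cH:8][nH][cH:3][c:9]1N`, C3 carries a hydrogen; in the hydroxy member, `C[c:6]1[cH:8][nH][c:3](O)[c:9]1N`, it carries a hydroxy group. Nothing else is altered. The varied group therefore sits directly on an atom that acquires a bond: C3-C8 forms across the nitrogen, giving a bicyclic product, `CC1=C(N)C2NC12` or `CC1=C(N)C2(O)NC12`, in which a three-membered ring is fused to a four-membered one.

From the structures alone, the forecaster reasoned that a further lone pair on an already well-supplied ring would bring the reactant no benefit and would leave it less comfortable. It reasoned that this should place the hydroxy reactant closer in energy to its transition state. The forecaster argued that two heteroatoms on one saturated carbon would stabilise C3 as it pyramidalises. It also pictured some positive character on that carbon at the transition state, which the oxygen lone pair was thought to relieve. The forecaster expected the hydroxy member to have the lower barrier, by a moderate margin.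

For all energies that follow, the level is ωB97M-V/def2-TZVP//B3LYP-D3(BJ)/def2-SVP in the gas phase and the energies are given in electronic energy, unless something else is named; a barrier is counted from the minimum at the reactant end of the path. On the direction of the effect, the blind forecast that the hydroxy member would have the lower barrier holds: the barrier in electronic energy above the minimum at the reactant end of the path at ωB97M-V/def2-TZVP//B3LYP-D3(BJ)/def2-SVP in the gas phase for the hydrogen member, 98.0 kcal/mol, is higher than that for the hydroxy member, 93.0 kcal/mol. Stated as a difference, the barrier in electronic energy above the minimum at the reactant end of the path at ωB97M-V/def2-TZVP//B3LYP-D3(BJ)/def2-SVP in the gas phase of the hydroxy member lies 5.0 kcal/mol below that of the hydrogen member. The blind forecast of 3.0 kcal/mol for the gap by which the hydroxy member would lie below the other, both barriers taken in electronic energy above the minimum at the reactant end of the path at ωB97M-V/def2-TZVP//B3LYP-D3(BJ)/def2-SVP in the gas phase, came out 2.0 kcal/mol too small, which counts as a hit.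

The two transition states can now be set side by side, beginning with the bond that the varied group touches. For the new bond, the optimised structures indicate that C3-C8 at the transition state of the hydrogen member, 2.01 Å, and that bond at the transition state of the hydroxy member, 1.98 Å, are about the same. As to position along the path, the transition state is central in both members. The end points of the step differ as follows: the reaction energy in electronic energy between the minima at the two ends of the path at ωB97M-V/def2-TZVP//B3LYP-D3(BJ)/def2-SVP in the gas phase for the hydrogen member, 64.5 kcal/mol, is lower than that for the hydroxy member, 66.7 kcal/mol.

The distribution of charge over the two carbons that join is the remaining item; here charges are IAO charges and bond orders are Wiberg bond orders in the IAO basis, at B3LYP-D3(BJ)/def2-SVP. At the substituted carbon, the charge on C3 at the transition state of the hydroxy member, 0.37 e, is more positive than that at the transition state of the hydrogen member, -0.33 e. At its partner across the nitrogen, the charge on C8 at the transition state of the hydroxy member, -0.33 e, is more negative than that at the transition state of the hydrogen member, 0.09 e. Which of these charges goes with the barrier in this pair?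

In this pair the lower barrier in electronic energy above the minimum at the reactant end of the path at ωB97M-V/def2-TZVP//B3LYP-D3(BJ)/def2-SVP in the gas phase goes with the more negative charge on C8 at the transition state.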